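`F[C:5]([CH:6]=[CH2:3])=[CH2:2].C1CC1[CH:7]=[O:9]`

Six atoms make up the ring in which the bonds change: C3, C6, C5 and C2 of the fluorinated diene `F[C:5]([CH:6]=[CH2:3])=[CH2:2]`, and C7 and O9 of the aldehyde `C1CC1[CH:7]=[O:9]`. The fluorine stands on C5, an inner carbon of the diene, and the cyclopropyl group stands on C7. Two new bonds close the ring: C3-C7 forms between the unsubstituted methylene end and the carbonyl carbon, and C2-O9 forms between the other methylene end and the oxygen. In the same step C3-C6 drops to a single bond, C5-C2 drops to a single bond, C7-O9 drops to a single bond, and C6-C5 rises to a double bond. The product is `FC1=CC[C@H](C2CC2)OC1`, a six-membered ring with one oxygen atom and one double bond, which bears the fluorine. The transition state located for this step is the endo one.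

How high does this saddle point lie, and how does the answer depend on the kind of energy in which it is quoted? A convention comes before any number: unless something else is named, an energy here is an electronic energy at ωB97M-V/def2-TZVP on geometries from B3LYP-D3(BJ)/def2-SVP in the gas phase, and a barrier is counted from the separated molecules. The calculation finds a barrier of 32.4 kcal/mol in electronic energy above the separated molecules at ωB97M-V/def2-TZVP//B3LYP-D3(BJ)/def2-SVP in the gas phase. From this value the account goes on rung by rung, as on a ladder. On the first rung, going from electronic energy to electronic energy with zero-point energy at B3LYP-D3(BJ)/def2-SVP in the gas phase raises the barrier, counted from the separated molecules, by 1.6 kcal/mol. On the next rung, going from electronic energy to enthalpy at B3LYP-D3(BJ)/def2-SVP in the gas phase moves the barrier, counted from the separated molecules, by 0.6 kcal/mol, which counts as about the same. What does the step to free energy do? With all vibrations treated as harmonic, going from electronic energy to free energy (harmonic, 1 atm) at B3LYP-D3(BJ)/def2-SVP in the gas phase raises the barrier, counted from the separated molecules, by 14.6 kcal/mol, and the computed result is a barrier of 47.0 kcal/mol in free energy (harmonic, 1 atm) above the separated molecules at ωB97M-V/def2-TZVP//B3LYP-D3(BJ)/def2-SVP in the gas phase.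

What happens when the softest vibrations are handled in another way? In the treatment after Grimme the entropy of each vibration is interpolated between that of a harmonic oscillator and that of a free rotor, leaning toward the rotor as the vibration becomes softer, while zero-point energy and enthalpy remain harmonic. For the same saddle point this treatment yields a barrier of 47.5 kcal/mol in free energy (low modes after Grimme, 1 atm) above the separated molecules at ωB97M-V/def2-TZVP//B3LYP-D3(BJ)/def2-SVP in the gas phase. The remaining choice is the standard state. With the reference concentration changed and the low modes handled in the same way, the quoted value becomes a barrier of 45.6 kcal/mol in free energy (low modes after Grimme, 1 M) above the separated molecules at ωB97M-V/def2-TZVP//B3LYP-D3(BJ)/def2-SVP in the gas phase.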